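`C/[N:7]=[N+:9](\C)[N-:1]C(=O)C(F)(F)F.c1cc([C:3]#[CH:2])co1>>C[N:7]1[N:9](C)[N:1](C(=O)C(F)(F)F)[C:3](c2ccoc2)=[CH:2]1`

`CC(=O)[N-:1]/[N+:9](C)=[N:7]/C.c1cc([C:3]#[CH:2])co1>>CC(=O)[N:1]1[N:9](C)[N:7](C)[CH:2]=[C:3]1c1ccoc1`

Taken from left to right as drawn, the one reaction is a 1,3-dipolar cycloaddition of an azimine to an alkyne and so is the other.

Start with what the trifluoroacetyl member and the acetyl member share. On the left-hand side of each stands the same terminal alkyne: C2 carries a hydrogen and C3 carries a furan ring. Its partner is an azimine, a chain of three nitrogens, N7, N9 and N1. N7 carries a methyl group and is double-bonded to N9, which carries another methyl group and the formal plus charge. N1 carries the formal minus charge and is singly bonded to N9. On the right-hand side of each stands one molecule, with a five-membered ring of N1, N9, N7, C2 and C3 and no formal charges. The ring has two new bonds, N7-C2 and N1-C3. N7-N9 drops to a single bond, and C2-C3, a triple bond on the left, drops to a double bond. No atom leaves either molecule.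

The one change from member to member is the group on N1: trifluoroacetyl in the one, acetyl in the other. On both sides of each reaction this group sits on N1, an atom whose bonds change, with its carbonyl carbon bonded directly to N1. The three fluorines of the trifluoroacetyl member, and the three hydrogens that replace them in the acetyl member, stand further off, on the carbon beyond that carbonyl carbon.

For both members the reaction energy is taken between the separate, relaxed molecules of the two sides, right-hand side less left-hand side; the same structures, optimised at B3LYP-D3(BJ)/def2-SVP, are used for both kinds of energy, and the harmonic frequencies come from that level; what is compared throughout is the reaction energy at B3LYP-D3(BJ)/def2-SVP in the gas phase; which member has the lower, that is the more negative, reaction energy is said only for differences above 1.0 kcal/mol; the conditions behind a free energy are an ideal gas at 1 atm for each molecule, and 298.15 K; two molecules end as one in both reactions: translation and rotation are given up for vibration, a loss of entropy that the free energy counts and the electronic energy does not.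

The trifluoroacetyl member's reaction energy in electronic energy amounts to -64.4 kcal/mol, the acetyl member's to -65.9 kcal/mol: a difference of 1.5 kcal/mol, and the acetyl member lies lower.

In free energy, -45.5 kcal/mol is computed as the reaction energy of the trifluoroacetyl member, -47.5 kcal/mol as that of the acetyl member, so that the acetyl member lies 2.0 kcal/mol lower.

Run the acetyl member's reaction forwards and the trifluoroacetyl member's backwards, on paper: the energy of that exchange is the acetyl member's reaction energy less the trifluoroacetyl member's.

On going from electronic energy to free energy the reaction energy of the trifluoroacetyl member shifts by +18.9 kcal/mol, the one of the acetyl member by +18.4 kcal/mol; that takes the difference from -1.5 kcal/mol to -2.0 kcal/mol: a change of 0.5 kcal/mol.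

The count for this class covers 570 pairs built from 377 reactions: one reaction energy shifts by 17.1 kcal/mol and a pair's difference by 0.7 kcal/mol (median sizes); in eight pairs out of ten the difference changes by 1.3 kcal/mol at most; of 447 pairs with a lower member in electronic energy, that member is still the lower in free energy in 418, the other one in 1, and the call is too close in 28; this pair was itself counted.

If the pair is a new one of this class, no correction is applied: the difference in electronic energy is taken over in free energy, and eight times out of ten that misses by 1.3 kcal/mol or less; of the 447 ranked pairs the ranking survives in 418; the 0.7 kcal/mol of a difference compares with 17.1 kcal/mol for a reaction energy on its own: at least double; agreement between the two settings is counted; the accuracy of the harmonic treatment is a separate matter.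

Held against that rule, this pair's difference changes by 0.5 kcal/mol, within the rule's 1.3 kcal/mol; the ranking is the same both times: the acetyl member lies lower in electronic energy and in free energy.

How often such an estimate holds was counted on some computed cases of the class; for further cases it may hold less often.

With the geometries unchanged, a better level, ωB97M-V/def2-TZVP, gives electronic reaction energies of -60.9 kcal/mol for the trifluoroacetyl member and -63.6 kcal/mol for the acetyl member.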